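Start with the bonds, and keep the whole step in front of you: `CCCCNc1ncc2c(n1)C[C@H](c1ccccc1)C[C:6]2=[O:5].[FeH2:8]<-1<-2(<-[P:2](CC[NH:3]1CC[P:7]2(C)C)(C)C)<-[C-]#[O+]>>CCCCNc1ncc2c(n1)C[C@H](c1ccccc1)C[C@H:6]2[O-:5].[FeH+:8]<-1<-2(<-[NH:3](CC[P:2]1(C)C)CC[P:7]2(C)C)<-[C-]#[O+]`. In the drawing C6-H8a forms, and Fe8-H8a breaks. Now put a name to the event you have just read. The drawing shows a hydride transfer from iron to a carbonyl carbon, which gives an ion pair. What sits on the metal? The ligands on Fe8 at the start include carbon monoxide and an amine pincer with two dimethylphosphino arms. Behind the energies and structures stands a neural network potential, OrbMol v2. Follow the chain from N3 in the drawing: one ethylene bridge leads to P2, another leads to P7, and each phosphorus carries methyl groups. H3 sits on N3, and H8b stays on Fe8 from the first drawing to the last.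

Now turn to the partner. C6 belongs to a carbocycle fused to a pyrimidine ring, the pyrimidine carries a butylamino group, and the carbocycle carries a phenyl group on a defined centre. O5 and C6 are doubly bonded at the outset and singly bonded at the finish, where C6 also has a defined configuration and the drawing places a positive charge on Fe8 and a negative charge on O5.

The drawing leaves some matters open, so ask them in turn. Do the partners sit apart at the outset? The two molecules lie together as one complex at the start. What spin do you assign? The complex was taken as a singlet throughout. What can you say about the geometry of the end points? No bond lengths are given for the start and the end, as too few were checked.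

Where is the travelling hydrogen on the way across? At the top C6-H8a stands at 1.55 Å, and Fe8-H8a stands at 1.67 Å at the top. What are the oxygen and the amine hydrogen doing? At the top O5-C6 is 1.26 Å, and at the top O5···H3 measures 1.77 Å. N3-H3 measures 1.03 Å at the top. And what of the frame around the iron? Fe8-N3 is 2.07 Å at the top, and at the top Fe8-P7 comes to 2.19 Å. At the top Fe8-P2 is 2.19 Å, and Fe8-H8b is 1.54 Å at the top.

How does the walk end? At the end H3 is still on N3 and holds O5, and the two ions lie together as a pair. At the end H8a still bridges to Fe8, although the drawing gives no bond.

Now for the energies. OrbMol v2 approximates ωB97M-V/def2-TZVPD; a small network taught at this level on similar steps corrected the electronic energies. Electronic energies include no zero-point energy, and a hydrogen moves in this step. The measure is gas-phase electronic energy, from the starting minimum. What stands in your way? You face a climb of 12.1 kcal/mol to the saddle point. The start is one located arrangement of the partners, in one conformer, which need not be the lowest. Where do you land? Counted from the start, the final form is 9.8 kcal/mol higher. That final form has a return barrier of 2.3 kcal/mol. How far can you lean on these values? One barrier of the step, forward or back, is near the method's error.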